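I take `C[O:9][C:1][CH2:3]c1cccnc1>>C[O:9]/[CH:1]=[CH:3]/c1cccnc1` and name the bonds: H3-C3 has to break and H3-C1 has to form. H3 travels from C3 to the neighbouring C1. The step drawn here, read from left to right, is a 1,2-shift of hydrogen in a singlet carbene. I look at the carbon atoms. C1 starts with two bonds, one to O9 and one to C3. O9 carries the methyl group. C3 carries the pyridine ring, H3 and one other hydrogen. In the product each of the two carbons holds one hydrogen, and C3-C1 rises to a double bond.

That gives me my questions. How high is the saddle point that carries H3 across? Does its height change when I change the kind of energy? And when I change the level on the same geometries?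

I fix my starting convention: what follows is electronic energy at ωB97M-V/def2-TZVP on geometries from B3LYP-D3(BJ)/def2-SVP in the gas phase wherever nothing else is named, with each barrier counted from the reactant at its lowest located minimum. For this saddle point the calculation gives a 20.5 kcal/mol barrier in electronic energy above the reactant at its lowest located minimum at ωB97M-V/def2-TZVP//B3LYP-D3(BJ)/def2-SVP in the gas phase.

Now I go through the kinds of energy, one at a time. The vibrations of the zero point come in, and I have an 18.6 kcal/mol barrier in electronic energy with zero-point energy above the reactant at its lowest located minimum at ωB97M-V/def2-TZVP//B3LYP-D3(BJ)/def2-SVP in the gas phase. I also note that going from electronic energy to electronic energy with zero-point energy at B3LYP-D3(BJ)/def2-SVP in the gas phase lowers the barrier, counted from the reactant at its lowest located minimum, by 1.9 kcal/mol. I commit to the next kind, with an 18.3 kcal/mol barrier in enthalpy above the reactant at its lowest located minimum at ωB97M-V/def2-TZVP//B3LYP-D3(BJ)/def2-SVP in the gas phase. The matching shift is this: going from electronic energy to enthalpy at B3LYP-D3(BJ)/def2-SVP in the gas phase lowers the barrier, counted from the reactant at its lowest located minimum, by 2.2 kcal/mol.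

The next kind is the gap between the saddle point and the reactant that rate theory takes as its barrier, with the thermal terms of both counted in. My starting figure for it is a 19.5 kcal/mol barrier in free energy (harmonic, 1 atm) above the reactant at its lowest located minimum at ωB97M-V/def2-TZVP//B3LYP-D3(BJ)/def2-SVP in the gas phase. Next I treat the low modes differently, and I get a 19.0 kcal/mol barrier in free energy (low modes after Grimme, 1 atm) above the reactant at its lowest located minimum at ωB97M-V/def2-TZVP//B3LYP-D3(BJ)/def2-SVP in the gas phase.

Then I change the standard state. The harmonic route gives a 19.5 kcal/mol barrier in free energy (harmonic, 1 M) above the reactant at its lowest located minimum at ωB97M-V/def2-TZVP//B3LYP-D3(BJ)/def2-SVP in the gas phase. The route with the treated low modes gives a 19.0 kcal/mol barrier in free energy (low modes after Grimme, 1 M) above the reactant at its lowest located minimum at ωB97M-V/def2-TZVP//B3LYP-D3(BJ)/def2-SVP in the gas phase. I check both of these against the bare barrier at the level of the geometries. For the first standard state, going from electronic energy to free energy (low modes after Grimme, 1 atm) at B3LYP-D3(BJ)/def2-SVP in the gas phase lowers the barrier, counted from the reactant at its lowest located minimum, by 1.5 kcal/mol. For the second, going from electronic energy to free energy (low modes after Grimme, 1 M) at B3LYP-D3(BJ)/def2-SVP in the gas phase lowers the barrier, counted from the reactant at its lowest located minimum, by 1.5 kcal/mol.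

I return to the first kind and keep the structures as they are. What does each level give? With the saddle point and the minima on both sides kept as optimised at B3LYP-D3(BJ)/def2-SVP, the barrier in electronic energy above the reactant at its lowest located minimum in the gas phase comes to 18.6 kcal/mol at B3LYP-D3(BJ)/def2-SVP, 20.1 kcal/mol at B3LYP-D3(BJ)/def2-TZVP, 19.9 kcal/mol at M06-2X/6-311+G(d,p), 19.1 kcal/mol at ωB97X-D/def2-SVP and 20.5 kcal/mol at ωB97M-V/def2-TZVP. I take the shifts one by one. With the functional kept and the basis changed, going from B3LYP-D3(BJ)/def2-SVP to B3LYP-D3(BJ)/def2-TZVP//B3LYP-D3(BJ)/def2-SVP, in electronic energy in the gas phase, raises the barrier, counted from the reactant at its lowest located minimum, by 1.5 kcal/mol. With both functional and basis changed, going from B3LYP-D3(BJ)/def2-SVP to M06-2X/6-311+G(d,p)//B3LYP-D3(BJ)/def2-SVP, in electronic energy in the gas phase, raises the barrier, counted from the reactant at its lowest located minimum, by 1.3 kcal/mol. With the functional changed and the basis kept, going from B3LYP-D3(BJ)/def2-SVP to ωB97X-D/def2-SVP//B3LYP-D3(BJ)/def2-SVP, in electronic energy in the gas phase, moves the barrier, counted from the reactant at its lowest located minimum, by 0.5 kcal/mol, which counts as about the same.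

One question remains: where does the step lead? It ends at `C[O:9]/[CH:1]=[CH:3]/c1cccnc1`, with the former H3 bonded to C1. The step shows a reaction energy in electronic energy between the minima at the two ends of the path at B3LYP-D3(BJ)/def2-SVP in the gas phase that comes to -55.1 kcal/mol. The step has a reaction energy in electronic energy between the minima at the two ends of the path at ωB97M-V/def2-TZVP//B3LYP-D3(BJ)/def2-SVP in the gas phase that comes to -49.4 kcal/mol.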